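`[CH2:7]=[N+:5]=[N-:4].C[C:3]#[C:6]c1ccccc1`

C7-C6 and N4-C3: are these the bonds to be made in `[CH2:7]=[N+:5]=[N-:4].C[C:3]#[C:6]c1ccccc1>>C[C:3]1=[C:6](c2ccccc2)[CH2:7][N:5]=[N:4]1`, and must any bond be broken?

As drawn, from left to right, this step is a 1,3-dipolar cycloaddition of a diazo compound to an alkyne.

Two bonds form, C7-C6 and N4-C3, and no bond breaks outright.

What does each molecule bring? Diazomethane, `[CH2:7]=[N+:5]=[N-:4]`, has a methylene end, C7, bonded to N5, which bears a formal positive charge. N5 is bonded in turn to the terminal N4, which bears a formal negative charge. The alkyne, `C[C:3]#[C:6]c1ccccc1`, has a triple bond between C3 and C6. A methyl group stands on C3 and a phenyl ring on C6.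

Which atom meets which? The methylene carbon C7 bonds to C6, the carbon with the phenyl ring. The terminal nitrogen N4 bonds to C3, the carbon with the methyl group.

What becomes of the multiple bonds? C7-N5 drops to a single bond. C6-C3, triple in the alkyne, is a double bond in the product.

What is drawn on the right? The product, `C[C:3]1=[C:6](c2ccccc2)[CH2:7][N:5]=[N:4]1`, is a ring of five atoms in the order C3, C6, C7, N5, N4, and it carries no formal charges.

Every barrier here is an electronic energy at B3LYP-D3(BJ)/def2-SVP; barriers are heights above the separated molecules; a solvent model enters by single points alone, on the geometries optimised in the gas phase.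

In the gas phase this step's barrier is 16.3 kcal/mol; in a conductor-like polarizable continuum model of toluene it is 17.1 kcal/mol: a change of +0.8 kcal/mol.

Looking at all 739 counted steps of this class, a median shift of +1.0 kcal/mol is found, and a span of +0.1 kcal/mol to +1.7 kcal/mol for eight of ten; this step, itself counted, lies within that span.

If a further step of this class is in question, to get the barrier in the conductor-like model of toluene, add 1.0 kcal/mol to the one in the gas phase; the margin that goes with the estimate is 0.9 kcal/mol, the span's greatest distance from the median; the margin speaks of the shift alone and leaves open whether the continuum model is right; the margin of this class is larger than half of its median shift (0.9 kcal/mol against 1.0 kcal/mol): in eight of ten counted steps the barrier shifts the same way, by +0.1 kcal/mol at one end and +1.7 kcal/mol at the other, so the class gives the direction and not the size.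

For the step at hand, 16.3 kcal/mol plus 1.0 kcal/mol gives 17.3 kcal/mol, beside 17.1 kcal/mol computed in the conductor-like model of toluene, and that leaves 0.2 kcal/mol, inside the margin; had nothing been added, 0.8 kcal/mol would lie between the two.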